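`N#Cc1cccc(S[C:1]([O:4][CH2:6][CH:9]=[CH2:7])=[S:3])c1`

What sits where: C1 carries S3 as a double-bonded sulfur, O4 as a single-bonded oxygen, and a second sulfur that ties it to a benzene ring with a cyano group. O4 bears the allyl chain, with C6 as the methylene on oxygen, C9 as the middle carbon, and C7 as the terminal alkene carbon, double-bonded to C9.

The reaction as drawn: `N#Cc1cccc(S[C:1]([O:4][CH2:6][CH:9]=[CH2:7])=[S:3])c1>>N#Cc1cccc(S[C:1](=[O:4])[S:3][CH2:7][CH:9]=[CH2:6])c1`.

Reading the two sides: S3-C7 forms and O4-C6 breaks, C1-O4 rises to a double bond and S3-C1 drops to a single bond, C6-C9 rises to a double bond and C9-C7 drops to a single bond.

The step drawn here, read from left to right, is a concerted [3,3] rearrangement of an O-allylic thiono compound to the S-allylic thiolo compound.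

The reacting atoms S3, C1, O4, C6, C9 and C7 form a ring of six atoms at the transition state, lying roughly as in the boat form of cyclohexane.

From the structures one would expect the step to trade a carbon-sulfur double bond for a stronger carbon-oxygen double bond. The forecaster reasoned that this gain should put the transition state early. It reasoned that the large sulfur would start bonding to C7 at long range, and that this would push the transition state early too. The forecaster argued that the weak O4-C6 bond would stretch ahead of the forming S3-C7 bond. The path should run in one stage, through a single transition state with no intermediate. The forecaster thought that the boat form would force the thiocarbonyl and alkene fragments to eclipse, and that this would cost extra energy.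

Conventions for the numbers. Unless something else is named, an energy here is an electronic energy at B3LYP-D3(BJ)/def2-SVP in the gas phase, and a barrier is counted from the minimum at the reactant end of the path. By bond order is meant the Wiberg bond order in the IAO basis.

Now S3-C7 and O4-C6 in the calculation. At 26% of the stretch of the path in which the bonds change the electronic energy at B3LYP-D3(BJ)/def2-SVP in the gas phase is 23.4 kcal/mol above the minimum at the reactant end of the path, with S3-C7 at 2.66 Å (bond order 0.18), O4-C6 at 1.78 Å (0.57).

Where does the transition state lie? The transition state comes at 35% of the stretch of the path in which the bonds change. The blind forecast that the transition state would be early does not hold: judged by how far the bond changes have come at the transition state, 41% on average (under 40% early, over 60% late), the transition state is central; the per cent of the stretch says where it lies on the way, which is another measure.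

Next, the height of the saddle point. The calculation arrives at a 30.1 kcal/mol barrier in electronic energy above the minimum at the reactant end of the path at ωB97M-V/def2-TZVP//B3LYP-D3(BJ)/def2-SVP in the gas phase. This path's own profile carries a 24.7 kcal/mol barrier in electronic energy above the minimum at the reactant end of the path at B3LYP-D3(BJ)/def2-SVP in the gas phase. The blind forecast of 28.0 kcal/mol for the barrier in electronic energy above the minimum at the reactant end of the path at B3LYP-D3(BJ)/def2-SVP in the gas phase lies 3.3 kcal/mol over the calculated value.

Do O4-C6 and S3-C7 change together or one after the other? The blind forecast that O4-C6 would change before S3-C7 along the path has the numbers leaning in its favour: they put O4-C6 ahead, though not by enough on every measure for a firm call. O4-C6 is further along than S3-C7 at the transition state. The blind forecast that the path would run in one stage holds: along the path the bonds change in one stage.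

Now S3-C7 and O4-C6 once more. At 97% of the stretch of the path in which the bonds change the electronic energy at B3LYP-D3(BJ)/def2-SVP in the gas phase is 4.4 kcal/mol above the minimum at the reactant end of the path, with S3-C7 at 2.00 Å (bond order 0.87), O4-C6 at 2.47 Å (0.03). The point at 97% of that stretch is not the path's end: its energy stands 17.9 kcal/mol above the minimum at the product end of the path. The calculation finds a -13.5 kcal/mol reaction energy in electronic energy between the minima at the two ends of the path at B3LYP-D3(BJ)/def2-SVP in the gas phase.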